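`CC[CH:6]=[N+:3]=[N-:9].C1[CH:2]=[CH:1]1`

Five atoms carry the whole change: C6, N3 and N9 of one molecule, C1 and C2 of the other, and at the saddle point these reacting atoms form a ring of five. The three-atom partner is `CC[CH:6]=[N+:3]=[N-:9]`, in which C6 bears an ethyl group and a hydrogen, N3 carries the formal positive charge and N9, at the end of the chain, the formal negative one. The two-atom partner is `C1[CH:2]=[CH:1]1`, a ring of three carbons whose double bond lies between C1 and C2. In the product `CC[C@H:6]1[N:3]=[N:9][C@@H:1]2C[C@H:2]12` two bonds are new. C6-C2 forms at the carbon end of the chain, and N9-C1 forms at its nitrogen end. C6-N3 drops to a single bond, and C2-C1 drops to a single bond as well, while the small carbon ring stays closed and shares the C1 and C2 edge with the new ring. The drawn product keeps a double bond between the two nitrogen atoms.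

The structures of the saddle point and of the minima on both sides were optimised once, at B3LYP-D3(BJ)/def2-SVP, and every other level is a single point on those structures. How high is the barrier at the geometry's own level? What do the other two levels give for the same saddle point, and how large is each shift? How much energy separates the two sides of the reaction at each level?

One convention comes before the energies: barriers are counted from the separated molecules; unless something else is named they are given in electronic energy, in the gas phase, at B3LYP-D3(BJ)/def2-SVP. At the geometry's own level the saddle point corresponds to a 4.3 kcal/mol barrier in electronic energy above the separated molecules at B3LYP-D3(BJ)/def2-SVP in the gas phase. The ring closure comes with a reaction energy of -62.3 kcal/mol in electronic energy between the separate, relaxed molecules of the two sides at B3LYP-D3(BJ)/def2-SVP in the gas phase.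

The next level keeps the basis set of the optimisation, and the single points yield a 3.6 kcal/mol barrier in electronic energy above the separated molecules at PBE0-D3(BJ)/def2-SVP//B3LYP-D3(BJ)/def2-SVP in the gas phase. For the two sides the result is a reaction energy of -71.0 kcal/mol in electronic energy between the separate, relaxed molecules of the two sides at PBE0-D3(BJ)/def2-SVP//B3LYP-D3(BJ)/def2-SVP in the gas phase. As for the shift, set against B3LYP-D3(BJ)/def2-SVP, PBE0-D3(BJ)/def2-SVP//B3LYP-D3(BJ)/def2-SVP moves the barrier, counted from the separated molecules, by 0.7 kcal/mol, which counts as about the same, both in electronic energy in the gas phase.

The third level differs from the geometry's own in both parts of its name, and here the calculation finds a 7.7 kcal/mol barrier in electronic energy above the separated molecules at ωB97X-D/6-311+G(d,p)//B3LYP-D3(BJ)/def2-SVP in the gas phase. With it goes a reaction energy of -68.0 kcal/mol in electronic energy between the separate, relaxed molecules of the two sides at ωB97X-D/6-311+G(d,p)//B3LYP-D3(BJ)/def2-SVP in the gas phase. For this last shift, set against B3LYP-D3(BJ)/def2-SVP, ωB97X-D/6-311+G(d,p)//B3LYP-D3(BJ)/def2-SVP raises the barrier, counted from the separated molecules, by 3.4 kcal/mol, both in electronic energy in the gas phase.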